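I read the drawing first: `CCC[NH2+:10][C@@](OC)(C1=Nc2c(O)nc(N)nc2NC1)[O-:1].c1cc[nH:5][c:3](=[O:7])c1>>CCC[NH:10][C@@](OC)(C1=Nc2c(O)nc(N)nc2NC1)[OH:1].c1cc[n:5][c:3]([OH:7])c1`. N10 bears a propyl group, two hydrogens, one of them H10, and a positive charge. N10 sits on a tetrahedral carbon. That carbon also bears O1 with its negative charge, a methoxy group and a ring carbon that is double-bonded to a ring nitrogen. The fused ring system beyond it carries a hydroxy group and an amino group. In the pyridone, N5 bears H5, and C3 next to it bears O7 as a carbonyl oxygen.

The drawing shows a proton relay via 2-pyridone that turns a zwitterionic tetrahedral adduct into the neutral form.

Now I list the bonds. Two bonds form: O1-H5 and H10-O7. Two bonds break: N10-H10 and N5-H5. In the products O1 carries the former H5, O7 carries the former H10, and N5 is a bare ring nitrogen. O7-C3 becomes a single bond.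

One convention before I go on: GFN2-xTB provided the bond orders, of Wiberg's kind.

What would the structures lead me to expect? The forecaster reasoned that the separated charges would make the substrate a high-lying minimum. It expected their neutralisation to release a great deal of energy. The forecaster concluded that the barrier should be low. It judged the alkoxide at O1 to be the strongest base present. It expected H5 to be largely delivered to O1 at the saddle point. The forecaster reasoned that negative charge building on O7 should draw H10 out towards it. It expected N10-H10 to be clearly stretched at the saddle point.

Now I test that against the geometries. I take the reactant: it has N10-H10 measuring 1.04 Å at the reactant end of the path and N5-H5 measuring 1.04 Å in the path's first minimum. The saddle point shows lengths of 1.16 Å for O1-H5 and 1.46 Å for H10-O7 and 1.11 Å for N10-H10 and 1.34 Å for N5-H5 in the transition state. Concerning O1-H5, the guess of 1.12 Å for O1-H5 ended up 0.04 Å too short. The guess of 1.20 Å for N10-H10 came out 0.09 Å too long.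

What do the bond orders say? Around H5, I find an O1-H5 bond order of 0.50 beside an N5-H5 bond order of 0.37. Around H10, the pair is an N10-H10 bond order of 0.67 and an H10-O7 bond order of 0.20. The pyridone's carbon-oxygen bond shows an O7-C3 bond order of 1.40. On the other side I read O1-H5 measuring 0.99 Å at the product end of the path and H10-O7 measuring 1.00 Å at the end of the path.

That settles the geometry. Next I ask how high the step is and where it ends.

OrbMol v2 (a neural network potential) gave both geometries and energies. For the energies, barriers start from the reactant-side minimum, in gas-phase free energy (low modes after Grimme, 1 atm and 298 K), save where noted; in that minimum the molecules form one complex.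

The climb comes out as a barrier of 2.7 kcal/mol. On the height, the blind forecast of 2.0 kcal/mol for the barrier came out 0.7 kcal/mol too low. The step closes with a -2.5 kcal/mol reaction energy, from one end of the path to the other, with the products still together as one complex. At this level, and from complex to complex, the neutralisation releases less energy than the forecaster expected. The path was followed from a single initial conformer. The potential was fitted to ωB97M-V in def2-TZVPD. To agree with DFT on similar steps, the energy of the saddle point was lowered by three tenths of a kcal/mol.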